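Two bonds have to be made in `C1CC1[N+:3](=[CH2:5])[O-:1].FC(F)(F)[C:4]#[CH:7]>>FC(F)(F)[C:4]1=[CH:7][O:1][N:3](C2CC2)[CH2:5]1`: C5-C4 and O1-C7. No bond has to break outright. Instead, C5-N3 drops to a single bond and C4-C7 drops to a double bond, while N3-O1 is drawn as a single bond on both sides.

What do you have at the start? On the left stands the nitrone. N3 carries the cyclopropyl group, a double bond to the methylene end C5, and a single bond to O1, with a formal positive charge on N3 and a formal negative charge on O1. Beside it stands the alkyne, whose triple bond joins C4, the carbon with the trifluoromethyl group, to C7, the carbon with the hydrogen.

Which end goes to which? Read the product. The methylene carbon C5 is bonded to C4, and O1 is bonded to C7. Now walk around the new ring with me: O1, N3, C5, C4, C7, and back to O1. That is a ring of five atoms, three from the nitrone and two from the alkyne. The cyclopropyl group stays on N3, the trifluoromethyl group stays on C4, and C7 keeps its hydrogen. C4-C7 is the one double bond left in the ring. And the formal charges? They are gone: the product is drawn neutral throughout.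

Both new bonds belong to the same step, and at the saddle point the reacting atoms form a ring of five atoms. The cyclopropyl ring keeps its three carbons and takes no part in the bonds that change. So how high is the barrier to closing this ring?

Energies are electronic, at B3LYP-D3(BJ)/def2-SVP; the barrier is counted from the complex of the two partners; each number in a solvent rests on single points at the gas-phase geometries and is set against the gas phase; 0.5 kcal/mol or less counts as about the same. For this cycloaddition, the calculation gives a barrier of 10.8 kcal/mol in the gas phase. For acetonitrile, the conductor-like model raises the barrier by 0.3 kcal/mol; SMD lowers it by 0.3 kcal/mol: both count as about the same as in the gas phase. For toluene, the conductor-like model raises the barrier by 0.2 kcal/mol; SMD lowers it by 0.2 kcal/mol: both count as about the same as in the gas phase. In the conductor-like model the barrier comes out about the same in acetonitrile and in toluene: 0.1 kcal/mol apart. Charges are IAO charges. The labelled atoms are O1, N3 and C5 of the nitrone and C4 and C7 of the alkyne, and at them, as drawn, C5-C4 and O1-C7 form, C5-N3 drops to a single bond and C4-C7 drops to a double bond. Signs aside, the labelled atoms bear 0.23 e less charge at the transition state than at the reactant end of the path. Of every 100 steps computed alike whose labelled atoms bear over 0.10 e less charge, signs aside, at the transition state, acetonitrile in the conductor-like model lowers the barrier in 31, leaves it about the same in 36 and raises it in 33: this step is one of the 36 with about the same barrier; in SMD acetonitrile leaves this step's barrier about the same.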